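What happens to the boron in `Fc1c(F)c(F)c(/[CH:3]=[CH:5]/[CH2:9][B:4](Cl)Cl)c(F)c1F>>Fc1c(F)c(F)c([C@H:3]([CH:5]=[CH2:9])[B:4](Cl)Cl)c(F)c1F`, how high is the barrier, and what does the transition state look like?

On seeing the structures, the forecaster pictured boron bridging C3 and C9 in a compact cyclic arrangement. It thought the allyl unit would carry partial negative charge and boron partial positive charge.

As drawn, from left to right, this step is a 1,3-borotropic shift of an allylboron compound.

Now read the drawing slowly, atom by atom. The pentafluorophenyl ring stands on C3, a double bond joins C3 and C5, and C9 is a methylene end carrying B4 with its two chlorines. B4-C9 breaks and B4-C3 forms, while C5-C3 drops to a single bond and C9-C5 rises to a double bond.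

With that in hand, follow the forecaster's argument step by step. The forecaster reasoned that the empty p orbital on boron would hold the bridge together and make the shift easy. It thought the two chlorines would partly fill that orbital and leave boron a moderate acceptor. The forecaster expected the electron-withdrawing ring on C3 to stabilise the negative charge on the allyl unit, and it reasoned that this would ease the barrier somewhat. The forecaster argued that the step would give up the conjugation between the double bond and the ring and would run uphill. It concluded that the transition state should be late, with B4-C3 already fairly short and B4-C9 stretched beyond a symmetric shift.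

Now for the calculation, beginning with the two bonds at boron. The optimised reactant has B4-C9 at 1.57 Å at the reactant end of the path. The optimised saddle point has B4-C9 at 1.88 Å at the transition state; the forecast of 2.18 Å for B4-C9 came out 0.30 Å too long.

The new bond comes next, and the saddle point carries B4-C3 at 1.77 Å. The forecast of 2.08 Å for B4-C3 came out 0.31 Å too long. The path closes with B4-C3 at 1.59 Å at the product end of the path.

The next question is how high the climb is. The setting, unless another is named: free energy (low modes after Grimme, 1 atm), ωB97M-V/def2-TZVP//B3LYP-D3(BJ)/def2-SVP, the gas phase, with a barrier measured from the minimum at the reactant end of the path. With the saddle point and the minima on both sides kept as optimised at B3LYP-D3(BJ)/def2-SVP, the barrier in free energy (low modes after Grimme, 1 atm) above the minimum at the reactant end of the path in the gas phase comes to 27.3 kcal/mol at B3LYP-D3(BJ)/def2-SVP, 27.1 kcal/mol at B3LYP-D3(BJ)/6-31G(d), 23.4 kcal/mol at PBE0-D3(BJ)/def2-TZVP, 24.1 kcal/mol at ωB97X-D/def2-SVP and 24.0 kcal/mol at ωB97M-V/def2-TZVP. The blind forecast of 17.0 kcal/mol for the barrier in free energy (low modes after Grimme, 1 atm) above the minimum at the reactant end of the path at ωB97M-V/def2-TZVP//B3LYP-D3(BJ)/def2-SVP in the gas phase came out 7.0 kcal/mol too low. The step as drawn comes with a 4.2 kcal/mol reaction energy at ωB97M-V/def2-TZVP//B3LYP-D3(BJ)/def2-SVP in the gas phase, in free energy (low modes after Grimme, 1 atm), between the minima at the two ends of the path.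

That leaves the look of the transition state, so ask how far each bond has come. The charges are IAO charges and the bond orders are of Wiberg's kind, in the IAO basis, at B3LYP-D3(BJ)/def2-SVP. The two bonds at boron stand at a B4-C3 bond order of 0.61 at the transition state and a B4-C9 bond order of 0.53. Along the carbon chain, the same point has a C9-C5 bond order of 1.34 and a C5-C3 bond order of 1.17. B4-C3 has made 64% of its change in bond order, and B4-C9 has made 47% of its change in bond order. The path has a single stage, with a synchronicity of 0.85 at the transition state. On average the two forming and breaking bonds stand at 55% of their change in bond order at the transition state. The blind forecast that the transition state would be late does not hold: the saddle point is central.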